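How far is the barrier of this reaction corrected, and what margin do I keep on a further reaction of its class?

Take the drawing first, `CC(C)O[C@H:9]1[CH:5]=[C:1](C)[O:6]1>>CC(C)O/[CH:9]=[CH:5]/[C:1](C)=[O:6]`: an isopropoxy group sits on C9, and a methyl group sits on C1. The step drawn here, read from left to right, is a four-electron ring opening of a 2H-oxete.

Now let us go through the reactant atom by atom. It is a four-membered ring made of C1, C5, C9 and O6. C9 is the saturated ring carbon: it carries one hydrogen and the oxygen of the isopropoxy group, it is bonded to C5 and to O6, and it is a stereocentre as drawn. That gives C9 two oxygens, one inside the ring and one outside it. C5 carries one hydrogen and is bonded to both C9 and C1. C1 carries the methyl group, and it is joined to C5 by the one double bond of the ring and to O6 by a single bond. O6 bears no substituent, and its two bonds are the ones to C1 and C9.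

All four ring bonds change. O6-C9 breaks, and it is the one bond that is lost outright. The other three stay in place and change their order: C1-C5 drops to a single bond, C5-C9 rises to a double bond, and O6-C1 rises to a double bond. No bond forms between atoms that were apart. The isopropoxy oxygen stays on C9, the methyl group stays on C1, and each hydrogen stays on its carbon, so reactant and product are isomers.

The product, `C[C:1](=[O:6])/[CH:5]=[CH:9]/OC(C)C`, is an open chain with no ring left. C1 now bears O6 as a carbonyl oxygen, and the new C5-C9 double bond, drawn E, carries the isopropoxy group at C9; the stereocentre is gone.

B3LYP-D3(BJ)/def2-SVP for energies, geometries and harmonic frequencies alike, an ideal gas at 298.15 K and 1 atm; in this class one molecule passes through the saddle point, and barriers count from the reactant at its lowest located minimum. Added here are the changes in zero-point energy and thermal enthalpy and the entropy term, which is minus the temperature times the change in entropy. In electronic energy 10.0 kcal/mol, in free energy 8.8 kcal/mol: this reaction's correction comes to -1.2 kcal/mol. In the 212 reactions counted for this class the median correction is -1.9 kcal/mol, four in five from -2.6 kcal/mol to -1.0 kcal/mol; here it lies inside that range. What to try on a further reaction of the class: take off 1.9 kcal/mol, allow a margin of 0.9 kcal/mol; at least four cases in five stayed inside that. 10.0 kcal/mol less 1.9 kcal/mol leaves 8.1 kcal/mol; computed: 8.8 kcal/mol; the gap, 0.7 kcal/mol, lies inside the margin.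

How often such an estimate holds was counted on some computed cases of the class; for further cases it may hold less often.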